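Question: in the step `C=N[C:7](=[CH2:3])[CH:8](O)[C:4](=O)O>>C=N/[C:7]([CH2:3][C:4](=O)O)=[CH:8]\O`, which bonds change, what does the saddle point look like, and how high is the barrier?

The answer begins with the groups on the reacting atoms. C4 is the carbon of a carboxylic acid group and is bonded to C8 in the reactant `C=N[C:7](=[CH2:3])[CH:8](O)[C:4](=O)O`. C8 also carries a hydroxyl group and one hydrogen. C7 is bonded to C8, holds a double bond to the methylene carbon C3, and bears the imine nitrogen. In the product `C=N/[C:7]([CH2:3][C:4](=O)O)=[CH:8]\O` the acid group sits on C3.

Setting the two drawings side by side gives the bond changes. C8-C4 breaks. C4-C3 forms. C7-C3 drops to a single bond, and C8-C7 rises to a double bond. The four reacting atoms C3, C7, C8 and C4 make up a ring of four atoms at the transition state, with the acid carbon bridging the two outer carbons of a three-carbon frame.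

What would one expect from the structures alone? The forecaster reasoned that a carbon group shifting over such a frame is costly, and that a four-membered arrangement is tight. It reasoned that the hydroxyl oxygen on C8 should stabilise the charge growing there as C8-C4 loosens, so the departing side should be the easier one. The forecaster thought that the carbonyl of the acid group would steady the migrating carbon, and that the imine nitrogen would spread charge over the frame. The forecaster judged that the product should offer no strong driving force, so the barrier was expected to be high but eased by these groups. Both partial bonds were expected to be long. The forecaster argued that C3 is a plain methylene carbon, so the breaking bond should be further along than the forming one.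

Now the geometry of the saddle point. For the two partial bonds the calculation finds that C4-C3 at the transition state, 2.09 Å, and C8-C4, 2.08 Å, are about the same. On the forming bond, the blind forecast of 2.20 Å for C4-C3 at the transition state came out 0.11 Å too long, which counts as a hit. On the breaking bond, the forecast of 2.12 Å for C8-C4 came out 0.04 Å too long, which counts as a hit.

How far has each bond changed there? A word on definitions comes in here: the charges are IAO charges and the bond orders are of Wiberg's kind, in the IAO basis, at B3LYP-D3(BJ)/def2-SVP on the data set's geometries. The calculation gives C4-C3 with a bond order of 0.36 at the transition state and C8-C4 with a bond order of 0.32. On how far each has come: C4-C3 has made 37% of its change in bond order, and C8-C4 has made 65% of its change in bond order. On the two changing bonds: the blind forecast that C8-C4 would be further along than C4-C3 at the transition state holds: at the transition state, C8-C4 is further along than C4-C3. The frame shows C8-C7 with a bond order of 1.22 at the transition state and C7-C3 with a bond order of 1.20. As an average, the two forming and breaking bonds have made 51% of their change in bond order on average, and this is a central transition state. Where does the charge sit in the ring? The calculation puts a charge of 0.54 e on C4 at the transition state, beside a charge of -0.46 e on C3 and a charge of -0.02 e on C8.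

Only the energies remain, and their convention is this: barriers are counted from the reactant as the data set optimised it on its own; unless something else is named they are given in electronic energy, in the gas phase, at B3LYP-D3/TZVP. The RGD1 data set gives the energies, at B3LYP-D3/TZVP; ours, on the set's geometries, are the bond orders and charges, at B3LYP-D3(BJ)/def2-SVP; the set assigned the saddle point to this reaction with a trained classifier, and it reports no path followed from it at a DFT level. The calculation gives a 78.0 kcal/mol barrier in electronic energy at B3LYP-D3/TZVP in the gas phase (above the reactant as the data set optimised it on its own). On that height, the blind forecast of 40.0 kcal/mol for the barrier in electronic energy at B3LYP-D3/TZVP in the gas phase (above the reactant as the data set optimised it on its own) came out 38.0 kcal/mol too low. For the two sides the calculation gives a reaction energy of -2.2 kcal/mol in electronic energy at B3LYP-D3/TZVP in the gas phase (between the molecules of the two sides, each as the data set optimised it on its own). For the way back it gives a reverse barrier of 80.3 kcal/mol in electronic energy at B3LYP-D3/TZVP in the gas phase (above the product as the data set optimised it on its own).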